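Here is the problem as it is set. We have `C[C:7](=O)[C:5](=O)[NH:8]CN>>NC[N:8]=[C:5]=O.C[CH:7]=O`, in which one reactant gives two products. How high is the barrier above the reactant, and what is the reaction energy? Bond orders (Wiberg, IAO basis) and IAO charges are ours, at B3LYP-D3(BJ)/def2-SVP on the geometries of the RGD1 data set. The saddle point and the energies are that set's own: electronic energies at B3LYP-D3/TZVP in the gas phase, each side as the set optimised it, each molecule on its own. The set assigned the saddle point to this reaction with a trained classifier, and it reports no path followed from it at a DFT level.

We read the structures before anything else. In the reactant, N8 carries H8 and is bonded to the carbonyl carbon C5, and C5 is bonded to the ketone carbon C7. In the products, the former H8 sits on C7 and N8 has a double bond to C5. That gives us our list. C7-H8 forms, N8-H8 breaks, C5-C7 breaks. The reacting atoms N8, C5, C7 and H8 close a ring of four atoms at the transition state.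

What would one say without a computer? The forecaster reasoned that a hydrogen handed over within so small a ring should meet acute angles and poor overlap with both partners. It thought that the two carbonyl groups should help somewhat, and it expected a cost typical of unimolecular four-centre eliminations. For the geometry, the forecaster pictured H8 near the midpoint between N8 and C7, and it expected both bonds to H8 to be stretched.

Now we ask where H8 sits. The optimised saddle point has C7-H8 measuring 1.47 Å at the transition state and N8-H8 measuring 1.30 Å. For the forming bond, the forecast of 1.48 Å for C7-H8 came out 0.01 Å too long, which counts as a hit. The forecast of 1.32 Å for N8-H8 came out 0.02 Å too long, which counts as a hit. The carbon-carbon bond is our next question, and we find C5-C7 measuring 2.13 Å. In bond orders, the bond order of C5-C7 at the transition state, 0.29, is smaller than that of N8-H8, 0.39.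

How high, then? The calculation gives a barrier above the reactant that comes to 88.2 kcal/mol. On that height: the blind forecast of 52.0 kcal/mol for the barrier came out 36.2 kcal/mol too low. For the two sides we have a reaction energy that comes to 23.0 kcal/mol. The way back shows a reverse barrier of 65.2 kcal/mol above the separate products.

The answer: a barrier of 88.2 kcal/mol above the reactant at B3LYP-D3/TZVP; a reaction energy of 23.0 kcal/mol at B3LYP-D3/TZVP.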